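`Fc1ccc(/[CH:1]=[CH:4]/[CH2:3][B:8](Cl)Cl)cc1>>Fc1ccc([C@@H:1]([CH:4]=[CH2:3])[B:8](Cl)Cl)cc1`

`C[Si](C)(C)/[CH:1]=[CH:4]/[CH2:3][B:8](Cl)Cl>>C[Si](C)(C)[C@H:1]([CH:4]=[CH2:3])[B:8](Cl)Cl`

Read from left to right, both reactions drawn here are of one class: each is a 1,3-borotropic shift of an allylboron compound.

What stays the same in both reactions is the three-carbon chain and the boron on it. In the 4-fluorophenyl member and the trimethylsilyl member alike, the boron atom B8 carries two chlorines and sits on the methylene carbon C3. C3 is joined by a single bond to C4, and C4 by a double bond to C1, which carries one hydrogen and the group that tells the two apart.

Across the arrow, B8-C1 forms and B8-C3 breaks. In the same step, C3-C4 rises to a double bond and C4-C1 drops to a single bond.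

The one change is the group on C1. In the 4-fluorophenyl member it is a benzene ring, joined to C1 through a ring carbon, with a fluorine on the ring carbon opposite. In the trimethylsilyl member it is a silicon bearing three methyl groups, joined to C1 directly. Either way, the group stands on a reacting atom, the carbon that takes up the boron.

In each product, C1 is a saturated carbon carrying hydrogen, the group and the boron with its two chlorines, and it is drawn with one configuration. C4 and C3 form a vinyl group, with C3 as its methylene end.

The barriers are given in electronic energy, all of them at B3LYP-D3(BJ)/def2-SVP; one set of geometries, from the gas phase, serves both media; no lower barrier is named where the two lie within 1.0 kcal/mol; for either member a barrier is the height above the reactant at its lowest located minimum.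

In the gas phase the calculation gives 26.1 kcal/mol for the 4-fluorophenyl member and 21.2 kcal/mol for the trimethylsilyl member: the trimethylsilyl member has the lower barrier, by 4.9 kcal/mol.

For the 4-fluorophenyl member the barrier in a conductor-like polarizable continuum model of acetonitrile is 23.3 kcal/mol, for the trimethylsilyl member it is 18.4 kcal/mol: the trimethylsilyl member has the lower barrier, by 4.9 kcal/mol.

The barriers move by -2.8 kcal/mol for the 4-fluorophenyl member and by -2.8 kcal/mol for the trimethylsilyl member between the gas phase and the conductor-like model of acetonitrile; the gap, the trimethylsilyl member's barrier less the 4-fluorophenyl member's, stays at -4.9 kcal/mol: unchanged to the tenth.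

For the 130 pairs counted in this class, which 95 reactions make up, barriers move by 2.6 kcal/mol in the median, gaps by 0.3 kcal/mol, each taken without its sign; in eight of ten pairs the gap moves by 0.5 kcal/mol at most; the order that is called in the gas phase, in 88 pairs, stands in the conductor-like model of acetonitrile in 82, is turned round in none and is too close to call in 6; this pair is among those counted.

As for a further pair of this class, the gap in the gas phase stands for the gap in the conductor-like model of acetonitrile, give or take 0.5 kcal/mol in eight cases of ten; against a gap's 0.3 kcal/mol, a barrier's own median move is 2.6 kcal/mol: twice as much or more; these numbers leave aside how near the continuum model comes to the truth.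

The gap of this pair moves by 0.0 kcal/mol, which lies within the 0.5 kcal/mol that covers eight cases of ten; the trimethylsilyl member has the lower barrier in the gas phase and in the conductor-like model of acetonitrile alike: the order holds.

How often such an estimate holds was counted on some computed cases of the class; for further cases it may hold less often.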